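Which bonds have to be made and broken in the step `C/[N+:3]([CH2-:4])=[CH:1]/C#N.COC(=O)[CH:6]=[CH2:5]>>COC(=O)[C@@H:6]1[CH2:4][N:3](C)[C@H:1](C#N)[CH2:5]1`, and what stands at the atoms that react?

C1-C5 and C4-C6 are the two bonds to be made, each a new carbon-carbon bond between the two molecules. The step drawn here, read from left to right, is a 1,3-dipolar cycloaddition of an azomethine ylide to an alkene. The ylide on the left is a chain of three atoms, C4, N3 and C1. C4 is a methylene end with the formal negative charge, N3 bears a methyl group and the formal positive charge, and C1 carries one hydrogen and a cyano group and is joined to N3 by a double bond. The alkene is methyl acrylate: C5 is its unsubstituted methylene end, and C6 carries one hydrogen and the ester group. No pair of bonded atoms comes apart; what the drawing gives up is one bond from each of the two double bonds. C5-C6 drops to a single bond. The nitrogen-carbon double bond of the ylide is also drawn single on the product side, which leaves N3 neutral with three single bonds. The product is one saturated five-membered ring, running C1, C5, C6, C4, N3, with no formal charge on any atom. C1 and C6 are its two stereocentres.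

The two levels differ in how the energy is computed, not in the structures: the geometries are those of B3LYP-D3(BJ)/def2-SVP; a reaction energy is the difference between the separate, relaxed molecules of the two sides; electronic energies in the gas phase are used throughout. For this step the calculation gives a reaction energy of -58.4 kcal/mol at M06-2X/def2-TZVP and of -62.6 kcal/mol at ωB97M-V/def2-TZVP, a shift of -4.2 kcal/mol. Over 449 counted steps of this class, the median shift is -4.5 kcal/mol, with eight of ten between -5.3 kcal/mol and -3.6 kcal/mol; among those counted, this step lies inside that span. As to a further step of the class, the estimate of the reaction energy at ωB97M-V/def2-TZVP is the value at M06-2X/def2-TZVP less 4.5 kcal/mol, with a margin of 0.9 kcal/mol (how far that span reaches from its median); it is the shift's spread that the margin measures: how near either level comes to the true value is another matter. Worked on this step, -58.4 kcal/mol less 4.5 kcal/mol makes -62.9 kcal/mol, against -62.6 kcal/mol at ωB97M-V/def2-TZVP; the two values lie 0.3 kcal/mol apart, inside the margin.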